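What would a forecaster think on seeing `CC(=O)C(N)C=C=O` beside `CC(=O)C(=O)/C=C/N`? The forecaster pictured an acetyl group changing its place, with its carbonyl carbon bridging the carbon it leaves and the carbon it joins. The forecaster reasoned that the carbon receiving the acetyl group is electrophilic, so that the migrating carbon would have to bring nucleophilic character with it. The carbon left behind was expected to take on positive character, and the forecaster thought that the amino group beside it would steady that charge with its lone pair. The forecaster argued that this separation of charge should bring the barrier under what a four-centre acyl shift would otherwise cost. It reasoned that the product should be the more stable side, mistakenly picturing the nitrogen lone pair spread toward two carbonyl groups, when resonance carries it only into the nearer one. From there the forecaster expected a moderate barrier for a shift of this kind. The breaking bond should be stretched, and the forming bond was expected to be the longer of the two, since the forecaster thought that bond making would run somewhat behind bond cleavage. The forecaster judged that the transition state would be central.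

What can be read off the drawing alone? The labelled reaction is `C[C:1](=O)[CH:3](N)[CH:4]=[C:2]=O>>C[C:1](=O)[C:2](=O)/[CH:4]=[CH:3]/N`. C1 is the carbonyl carbon of the acetyl group, C3 bears the amino group, C4 is the neighbouring carbon, and C2 is the central carbon of the ketene unit. C1-C3 breaks. C2-C1 forms. C2-C4 drops to a single bond, and C4-C3 rises to a double bond. The reacting atoms form a ring of four atoms at the transition state, and the product side is one molecule.

How far apart are the atoms of the two main bonds at the saddle point? The calculation gives lengths of 2.21 Å for C1-C3 and 2.09 Å for C2-C1 at the transition state. The forecast that the forming bond would be the longer of the two does not hold.

A distance says nothing on bonding until a measure is agreed. Here the bond orders are of Wiberg's kind, in the IAO basis and the charges are IAO charges, at B3LYP-D3(BJ)/def2-SVP on the data set's geometries. With that measure the calculation gives a bond order of 0.31 for C1-C3 at the transition state and a bond order of 0.34 for C2-C1. The two bonds of the carbon chain show a bond order of 1.53 for C2-C4 and a bond order of 1.11 for C4-C3. On the share of change: C1-C3 has made 66% of its change in bond order, and C2-C1 has made 37% of its change in bond order. On average the two forming and breaking bonds stand at 52% of their change in bond order.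

Where does the charge sit in that picture? The calculation finds C1 with a charge of 0.23 e, C2 with a charge of 0.35 e and C3 with a charge of 0.06 e.

How high is the saddle point? An energy needs its convention stated: barriers are counted from the reactant as the data set optimised it on its own; unless something else is named they are given in electronic energy, in the gas phase, at B3LYP-D3/TZVP. The RGD1 data set reports no path followed from this saddle point at a DFT level; it assigned the saddle point to this reaction with a trained classifier; the energies, at B3LYP-D3/TZVP, are the set's own, and the bond orders and charges are ours, at B3LYP-D3(BJ)/def2-SVP on the set's geometries. The data set lists this step in the opposite direction: the side told here as the reactant is the one that it lists as the product, and the barrier told here is counted from the data set's own energies of the saddle point and of that side. The calculation gives a 47.6 kcal/mol barrier in electronic energy at B3LYP-D3/TZVP in the gas phase (above the reactant as the data set optimised it on its own). What separates the two sides? The calculation gives a reaction energy of -16.0 kcal/mol in electronic energy at B3LYP-D3/TZVP in the gas phase (between the molecules of the two sides, each as the data set optimised it on its own). For the way back it gives a 63.7 kcal/mol reverse barrier in electronic energy at B3LYP-D3/TZVP in the gas phase (above the product as the data set optimised it on its own).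

Now the verdicts, item by item. On the barrier: the blind forecast of 32.0 kcal/mol for the barrier in electronic energy at B3LYP-D3/TZVP in the gas phase (above the reactant as the data set optimised it on its own) lies 15.6 kcal/mol under the calculated value. On the breaking bond: the blind forecast of 1.95 Å for C1-C3 at the transition state is 0.26 Å shorter than the calculated value. On the forming bond: the forecast of 2.15 Å for C2-C1 is 0.06 Å longer than the calculated value and counts as a hit. On the position of the saddle point: the blind forecast that the transition state would be central holds: this is a central transition state.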